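The reactant is an open chain in which one oxygen joins two carbon-carbon double bonds: on one side a ketene acetal carbon that also bears a methoxy group and a terminal methylene, on the other a carbon that carries a vinyl group and a trifluoromethoxy group.

`CO[C:8]([O:3][C@H:6](OC(F)(F)F)[CH:1]=[CH2:7])=[CH2:9]>>CO[C:8](=[O:3])[CH2:9][CH2:7]/[CH:1]=[CH:6]/OC(F)(F)F`

As drawn, C9-C7 forms and O3-C6 breaks, and the product is a methyl ester with an enol ether at the other end of the chain.

The reacting atoms form a ring of six atoms at the transition state, in the boat shape.

In the order reactant end of the path, transition state, product end, the bonds that change have these Wiberg orders (IAO basis, at B3LYP-D3(BJ)/def2-SVP): C9-C7 0.00, 0.22, 0.98; O3-C6 0.96, 0.44, 0.00; C8-O3 0.98, 1.30, 1.77; C6-C1 1.00, 1.27, 1.89; C9-C8 1.83, 1.50, 0.97; C1-C7 1.97, 1.64, 1.03.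

O3-C6 is the bond from the bridging oxygen to the carbon with the trifluoromethoxy group, and C9-C7 joins the two terminal methylene carbons. In the calculation, at the transition state O3-C6, which breaks, has gone through 54% of its change in bond order, the most among the bonds that form or break, and C9-C7, which forms, through 23%, the least.

Over the bonds that form or break (C9-C7 and O3-C6), and not over those that only change their order, the synchronicity at the transition state comes to 0.59; at 1 all of them would have gone through the same share of their change in bond order.

In e, and once more in the order reactant end of the path, transition state, product end, the labelled atoms bear these IAO charges, at B3LYP-D3(BJ)/def2-SVP: C9 -0.38, -0.38, -0.28; C8 0.36, 0.43, 0.52; O3 -0.36, -0.47, -0.47; C6 0.26, 0.19, 0.03; C1 -0.14, -0.20, -0.16; C7 -0.26, -0.21, -0.23.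

O3 is the oxygen between the two unsaturated arms of the reactant and the carbonyl oxygen of the ester in the product. The computed charges show that among the labelled atoms O3 has become more negative by 0.11 e on the way to the transition state, more than any other.

Summed without regard to sign, the charge on the labelled atoms is larger at the transition state than at either end of the path.

Two of the changing bonds end at O3, one to the acetal carbon and one to the carbon beside the vinyl group. Added up over the changing bonds that end at one atom, the Wiberg orders at the reactant end of the path, at the transition state and at the product end come to: O3 (O3-C6 and C8-O3): 1.94, 1.74, 1.77, at the transition state neither lowest nor highest by as much as 0.10.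

For this passage of the allyl vinyl ether skeleton through the ring of six atoms, the calculation gives a barrier of 28.3 kcal/mol in electronic energy above the reactant at its lowest located minimum at ωB97M-V/def2-TZVP//B3LYP-D3(BJ)/def2-SVP in the gas phase.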